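`C=C[N+:4](O)([O-:3])[CH3:2]`

Notes to self on the methyl shift series. In every member N4 carries a formal positive charge and four groups: the methyl carbon C2, a hydroxyl group, the negatively charged oxygen O3, and one group that varies. Watch the numbering: C2 is always the methyl carbon, never a carbon of the varied group. For the vinyl member the reaction is `C=C[N+:4](O)([O-:3])[CH3:2]>>C=C[N:4](O)[O:3][CH3:2]`, and the other three are drawn the same way. C2-O3 forms, C2-N4 breaks, and the reacting atoms C2, O3 and N4 form a ring of three atoms at the transition state. The product carries no formal charges: N4 keeps its hydroxyl group and its varied group, and O3 now holds the methyl.

The four reactants are `C=C[N+:4]([CH3:2])([O-:3])O` (vinyl), `CC(C)[N+:4]([CH3:2])([O-:3])O` (isopropyl), `CC(C)(C)[N+:4]([CH3:2])([O-:3])O` (tert-butyl) and `[H]/N=C(/N)[N+:4]([CH3:2])([O-:3])O` (carbamimidoyl). The varied group is bonded directly to N4, the atom that gives up the methyl, and sits two bonds from O3. As drawn they fall into two pairs. In the vinyl and carbamimidoyl members the carbon attached to N4 carries a double bond, to carbon in vinyl and to nitrogen in carbamimidoyl. In the isopropyl and tert-butyl members that carbon is saturated and bears two and three methyl groups.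

What should this do to the barrier? The forecaster reasoned that whatever helps N4 as the methyl departs should lower the barrier. It expected the vinyl member to have the lowest barrier. The forecaster argued that electron density emerging at N4 would spread into the carbon-carbon double bond at small cost. The carbamimidoyl group was thought to offer a similar outlet through its carbon-nitrogen double bond. The forecaster judged that interaction to be more polar and less purely delocalising and so placed that member second. The forecaster argued that neither saturated group could conjugate. It reasoned that a tert-butyl group would burden the reactant's cationic centre and that stretching C2-N4 would relieve that burden. An isopropyl group would offer neither conjugation nor much relief and should end highest.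

Energies now. Unless something else is named, an energy here is an electronic energy at ωB97M-V/def2-TZVP on geometries from B3LYP-D3(BJ)/def2-SVP in the gas phase, and a barrier is counted from the minimum at the reactant end of the path. The blind forecast that the barriers would rise in the order the vinyl member, the carbamimidoyl member, the tert-butyl member and the isopropyl member holds as far as the calculation tells them apart: in rising order of the barrier in electronic energy above the minimum at the reactant end of the path at ωB97M-V/def2-TZVP//B3LYP-D3(BJ)/def2-SVP in the gas phase: the vinyl member, 62.9 kcal/mol; the carbamimidoyl member, 64.3 kcal/mol; the tert-butyl member, 66.0 kcal/mol, and the isopropyl member, 66.7 kcal/mol, about the same. The calculation finds a range of 3.8 kcal/mol between the lowest and the highest value of the barrier in electronic energy above the minimum at the reactant end of the path at ωB97M-V/def2-TZVP//B3LYP-D3(BJ)/def2-SVP in the gas phase in the series.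

Next quantity: the energy of each step from end to end. In the calculation, the path from `C=C[N+](C)([O-])O` to `C=CN(O)OC` comes with a reaction energy of -7.5 kcal/mol in electronic energy between the minima at the two ends of the path at ωB97M-V/def2-TZVP//B3LYP-D3(BJ)/def2-SVP in the gas phase for the vinyl member. Going on to `[H]/N=C(/N)N(O)OC` from its reactant, the step has a reaction energy of -5.4 kcal/mol in electronic energy between the minima at the two ends of the path at ωB97M-V/def2-TZVP//B3LYP-D3(BJ)/def2-SVP in the gas phase for the carbamimidoyl member. The shift that makes `CON(O)C(C)(C)C` carries a reaction energy of -4.1 kcal/mol in electronic energy between the minima at the two ends of the path at ωB97M-V/def2-TZVP//B3LYP-D3(BJ)/def2-SVP in the gas phase for the tert-butyl member. The step to `CON(O)C(C)C` has a reaction energy of -4.4 kcal/mol in electronic energy between the minima at the two ends of the path at ωB97M-V/def2-TZVP//B3LYP-D3(BJ)/def2-SVP in the gas phase for the isopropyl member.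

Does the reaction energy go along with the barrier here?

Among the four members, in every pair that differs in both, the lower barrier in electronic energy above the minimum at the reactant end of the path at ωB97M-V/def2-TZVP//B3LYP-D3(BJ)/def2-SVP in the gas phase goes with the lower reaction energy between the minima at the two ends of the path; in one further pair the barrier differs though the reaction energy does not.

Next comes the geometry of the saddle point. Of the pair with a double bond on the attached carbon, the optimised structures show lengths of 1.90 Å for C2-O3 and 1.80 Å for C2-N4 at the transition state of the vinyl member and lengths of 1.90 Å for C2-O3 and 1.81 Å for C2-N4 at the transition state of the carbamimidoyl member. The other pair has lengths of 1.87 Å for C2-O3 and 1.81 Å for C2-N4 at the transition state of the tert-butyl member and lengths of 1.87 Å for C2-O3 and 1.81 Å for C2-N4 at the transition state of the isopropyl member.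

Last come the bond orders. By bond order is meant the Wiberg bond order in the IAO basis, at B3LYP-D3(BJ)/def2-SVP. Taking the members one at a time, C2-O3 stands at 35% of its change in bond order at the transition state of the vinyl member, and C2-N4 stands at 48% of its change in bond order. For the next member, C2-O3 stands at 35% of its change in bond order at the transition state of the carbamimidoyl member, and C2-N4 stands at 49% of its change in bond order. The pair with saturated groups reads alike in form: C2-O3 stands at 37% of its change in bond order at the transition state of the tert-butyl member, and C2-N4 stands at 48% of its change in bond order. To complete the set, C2-O3 stands at 37% of its change in bond order at the transition state of the isopropyl member, and C2-N4 stands at 48% of its change in bond order. The transition state is central in all four members.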